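The step to read is `C(NC([C@@H]1[C@@H](c2ccc(F)cc2)C1(C)C)=O)[c:7]1n[nH][c:6](COC)[cH:5]1.[CH3:9]>>[CH3:9][C@H:5]1[C:6](COC)NN=[C:7]1CNC(=O)[C@@H]1[C@H](C1(C)C)c1ccc(F)cc1`.

The forecaster pictured the methyl radical attacking C5 and turning that carbon from planar toward tetrahedral. What happens here is an addition of a small carbon radical to a ring carbon of a five-membered aromatic ring. In the drawing, C9 is the methyl carbon and C5 is the ring carbon bearing hydrogen. C6 carries the methoxymethyl group, and C7 carries the side chain with the amide. On the product side C5 bears the new methyl group, C6 bears the unpaired electron, and C6-C5 and C5-C7 are both drawn as single bonds.

The forecaster reasoned that the closest comparison would be methyl addition to benzene, where a reactive radical would have to disturb an aromatic ring. It reasoned that a pyrazole ring would be somewhat less aromatic and that this should help. The new radical should also gain some stabilisation from the lone pair of the neighbouring nitrogen and from the alkyl group on C6. The forecaster thought that the carbon-nitrogen double bond at C7 would survive as a strong unit. Against this, the forecaster argued that the methyl radical would be close to neutral or slightly nucleophilic, so that an electron-rich C5 would offer no polar advantage. The forecaster expected a barrier close to that for benzene and perhaps slightly above it because of this mismatch in polarity. The transition state should be fairly early for a mildly exothermic addition of a reactive carbon radical. The forecaster expected the forming C5-C9 bond to be long there.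

Now the calculation. Barriers start from the isolated molecules, as gas-phase electronic energy. A neural network potential named OrbMol v2 produced the coordinates and energies.

The methyl radical meets an 11.4 kcal/mol barrier at C5. The blind forecast of 11.0 kcal/mol for the barrier came out 0.4 kcal/mol too low. Overall the step comes with a reaction energy of -11.1 kcal/mol, between the separate, relaxed molecules of both sides. One initial conformer lies behind the barrier.

Around C5, the ring shows C6-C5 measuring 1.37 Å at the reactant end and C5-C7 measuring 1.41 Å in the path's first minimum. Next come C6-C5 measuring 1.40 Å at the transition state and C5-C7 measuring 1.44 Å in the transition structure. Then come C6-C5 measuring 1.50 Å at the product end of the path, C5-C7 measuring 1.51 Å at the end of the path and C5-C9 measuring 1.54 Å at the path's end. For the bond that forms, the computation yields C5-C9 measuring 2.11 Å in the transition state. The guess of 2.27 Å for C5-C9 lay 0.16 Å too long. The potential was fitted to ωB97M-V/def2-TZVPD. To agree with DFT on similar steps, the energy of the separated reactants was raised by four tenths of a kcal/mol.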